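`C/[N:3]=[N+:2](\C)[N-:6]C.CC(=O)[C:5]#[CH:7]`

Let us start with the ring in which the bonds change: at the saddle point the reacting atoms N3, N2, N6, C5 and C7 form a ring of five atoms. On the left of the board we have `C/[N:3]=[N+:2](\C)[N-:6]C`, a chain of three nitrogens with a methyl group on each, the positive charge drawn on N2 and the negative charge on N6. On the right stands `[CH:7]#[C:5]C(C)=O`, whose triple bond joins C7, which carries a hydrogen, to C5, which carries the acetyl group. Two bonds form, N3-C7 and N6-C5, and the product is `CC(=O)[C:5]1=[CH:7][N:3](C)[N:2](C)[N:6]1C`. In the same step N3-N2 drops to a single bond and C7-C5 drops to a double bond.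

We take the geometries as they stand: the saddle point and the minima on both sides were optimised at B3LYP-D3(BJ)/def2-SVP, and every other level on our board is a single point on those geometries. Three questions are open. How high is the saddle point? What is the reaction energy? How far do these numbers differ from level to level?

What follows is electronic energy at B3LYP-D3(BJ)/def2-SVP in the gas phase wherever nothing else is named, with each barrier counted from the separated molecules. For the climb to the saddle point the calculation gives a barrier of 3.8 kcal/mol in electronic energy above the separated molecules at B3LYP-D3(BJ)/def2-SVP in the gas phase. For the step as a whole we write down a reaction energy in electronic energy between the separate, relaxed molecules of the two sides at B3LYP-D3(BJ)/def2-SVP in the gas phase that comes to -61.0 kcal/mol.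

We hold the basis set fixed and turn to B3LYP/def2-SVP. This single point gives a barrier of 12.0 kcal/mol in electronic energy above the separated molecules at B3LYP/def2-SVP//B3LYP-D3(BJ)/def2-SVP in the gas phase. Beside it we note a reaction energy in electronic energy between the separate, relaxed molecules of the two sides at B3LYP/def2-SVP//B3LYP-D3(BJ)/def2-SVP in the gas phase that comes to -53.6 kcal/mol. Going from B3LYP-D3(BJ)/def2-SVP to B3LYP/def2-SVP//B3LYP-D3(BJ)/def2-SVP, in electronic energy in the gas phase, raises the barrier, counted from the separated molecules, by 8.2 kcal/mol.

Now we keep the name of the functional and change the basis set, which brings us to B3LYP-D3(BJ)/6-31G(d). Here the board carries a barrier of 4.0 kcal/mol in electronic energy above the separated molecules at B3LYP-D3(BJ)/6-31G(d)//B3LYP-D3(BJ)/def2-SVP in the gas phase. For the whole step it carries a reaction energy in electronic energy between the separate, relaxed molecules of the two sides at B3LYP-D3(BJ)/6-31G(d)//B3LYP-D3(BJ)/def2-SVP in the gas phase that comes to -59.8 kcal/mol. Going from B3LYP-D3(BJ)/def2-SVP to B3LYP-D3(BJ)/6-31G(d)//B3LYP-D3(BJ)/def2-SVP, in electronic energy in the gas phase, moves the barrier, counted from the separated molecules, by 0.3 kcal/mol, which counts as about the same.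

One entry remains on the board, and in it both the functional and the basis set differ from those of the geometry's own level. The saddle point now stands at a barrier of 11.0 kcal/mol in electronic energy above the separated molecules at ωB97M-V/def2-TZVP//B3LYP-D3(BJ)/def2-SVP in the gas phase. For the step as a whole we add a reaction energy in electronic energy between the separate, relaxed molecules of the two sides at ωB97M-V/def2-TZVP//B3LYP-D3(BJ)/def2-SVP in the gas phase that comes to -59.0 kcal/mol. Going from B3LYP-D3(BJ)/def2-SVP to ωB97M-V/def2-TZVP//B3LYP-D3(BJ)/def2-SVP, in electronic energy in the gas phase, raises the barrier, counted from the separated molecules, by 7.3 kcal/mol.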